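The question is how high the barrier of this step lies, and how that number moves with the kind of energy, the level and the medium: `CC[C:7]#[N+:8][O-:5].C[C:2](Cl)=[CH2:6]>>CC[C:7]1=[N:8][O:5][CH2:6][C@@:2]1(C)Cl`. On the nitrile oxide, C7 carries an ethyl group and is joined to N8, which bears the positive formal charge and is bonded to O5, which bears the negative one. On the alkene, C2 carries a chlorine and a methyl group, while C6 is an unsubstituted methylene end. C7-C2 forms, O5-C6 forms, C7-N8 drops to a double bond, and C2-C6 drops to a single bond. The product ring holds five atoms: C7, N8, O5, C6 and C2.

The step drawn here, read from left to right, is a 1,3-dipolar cycloaddition of a nitrile oxide to an alkene.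

The forecaster reasoned that the chlorine on C2 should lower the orbital energies of the alkene and so help the bond to C7. The forecaster thought that a methyl group and a chlorine on one carbon should hinder that same bond. The ethyl group on C7 was expected to add a small cost. The forecaster expected a strongly exothermic step, with pi bonds traded for new single bonds.

For the numbers, unless something else is named, an energy here is an electronic energy at ωB97M-V/def2-TZVP on geometries from B3LYP-D3(BJ)/def2-SVP in the gas phase and a barrier is counted from the separated molecules. The calculation gives a barrier that comes to 17.6 kcal/mol in electronic energy above the separated molecules at ωB97M-V/def2-TZVP//B3LYP-D3(BJ)/def2-SVP in the gas phase. Concerning the height of this climb, the blind forecast of 14.0 kcal/mol for the barrier in electronic energy above the separated molecules at ωB97M-V/def2-TZVP//B3LYP-D3(BJ)/def2-SVP in the gas phase lies 3.6 kcal/mol under the calculated value.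

Now the kind of energy changes. At B3LYP-D3(BJ)/def2-SVP in the gas phase, electronic energy with zero-point energy in place of electronic energy moves the barrier, counted from the separated molecules, by 0.9 kcal/mol: the two values count as about the same. At B3LYP-D3(BJ)/def2-SVP in the gas phase, enthalpy in place of electronic energy moves the barrier, counted from the separated molecules, by 0.3 kcal/mol: the two values count as about the same. At B3LYP-D3(BJ)/def2-SVP in the gas phase, free energy (harmonic, 1 atm) in place of electronic energy raises the barrier, counted from the separated molecules, by 13.8 kcal/mol.

The treatment of low modes after Grimme gives each vibration an entropy between that of a harmonic oscillator and that of a free rotor, the softer the vibration the closer to the rotor, while zero-point energy and enthalpy stay harmonic. At B3LYP-D3(BJ)/def2-SVP in the gas phase, free energy (low modes after Grimme, 1 atm) in place of electronic energy raises the barrier, counted from the separated molecules, by 14.1 kcal/mol. A change of standard state yields a barrier that comes to 29.5 kcal/mol in free energy (harmonic, 1 M) above the separated molecules at ωB97M-V/def2-TZVP//B3LYP-D3(BJ)/def2-SVP in the gas phase.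

The level of theory is the next thing to vary. In the comparison, one set of structures, the saddle point and the minima on both sides as optimised at B3LYP-D3(BJ)/def2-SVP, gives a barrier in electronic energy above the separated molecules in the gas phase of 12.7 kcal/mol at B3LYP-D3(BJ)/def2-SVP, 16.6 kcal/mol at M06-2X/6-31G(d), 20.8 kcal/mol at M06-2X/def2-TZVP, 15.8 kcal/mol at PBE0-D3(BJ)/def2-TZVP and 17.6 kcal/mol at ωB97M-V/def2-TZVP. Against the geometry's own level, in electronic energy in the gas phase, the change from B3LYP-D3(BJ)/def2-SVP to M06-2X/def2-TZVP//B3LYP-D3(BJ)/def2-SVP raises the barrier, counted from the separated molecules, by 8.1 kcal/mol.

The medium enters last. At B3LYP-D3(BJ)/def2-SVP, in electronic energy, a conductor-like polarizable continuum model of acetonitrile in place of the gas phase raises the barrier, counted from the separated molecules, by 2.1 kcal/mol. For the other solvent, at B3LYP-D3(BJ)/def2-SVP, in electronic energy, a conductor-like polarizable continuum model of toluene in place of the gas phase raises the barrier, counted from the separated molecules, by 1.1 kcal/mol.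

What remains is where the step leads. The step shows a -40.5 kcal/mol reaction energy in electronic energy between the minima at the two ends of the path at ωB97M-V/def2-TZVP//B3LYP-D3(BJ)/def2-SVP in the gas phase. It also has a -46.9 kcal/mol reaction energy in electronic energy between the separate, relaxed molecules of the two sides at ωB97M-V/def2-TZVP//B3LYP-D3(BJ)/def2-SVP in the gas phase. The blind forecast of -44.0 kcal/mol for the reaction energy in electronic energy between the separate, relaxed molecules of the two sides at ωB97M-V/def2-TZVP//B3LYP-D3(BJ)/def2-SVP in the gas phase lies 2.9 kcal/mol over the calculated value.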